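Question: how does the ring-forming step between `C=[N+](C)[N-]C(C)=O` and `C=COC` run along its path, where does its transition state lie, and how high is its barrier?

Answer. Start with the groups around the reacting atoms, as seen in `CC(=O)[N-:1][N+:7](C)=[CH2:4].CO[CH:9]=[CH2:8]>>CO[C@@H:9]1[CH2:4][N:7](C)[N:1](C(C)=O)[CH2:8]1`. In `CC(=O)[N-:1][N+:7](C)=[CH2:4]` the atom N1 carries the formal negative charge and is bonded to the carbonyl carbon of an acetyl group. Its neighbour N7 carries the formal positive charge, bears a methyl group and is doubly bonded to C4, a methylene end. In `CO[CH:9]=[CH2:8]` the carbon C9 bears the methoxy group, and C8 is the unsubstituted methylene end of the double bond. The product `CO[C@@H:9]1[CH2:4][N:7](C)[N:1](C(C)=O)[CH2:8]1` is a five-membered ring with two adjacent nitrogen atoms in it. Reading the labels, C4-C9 forms and N1-C8 forms. In the drawn structures C4-N7 drops to a single bond and C9-C8 drops to a single bond. The methoxy-bearing carbon thus ends up next to C4, and the acylated nitrogen next to C8. The transition state has the endo shape.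

Three things are open. Does the path pass through one stage or through several? Where on it does the transition state lie? How high is the barrier?

Two conventions come in front of the numbers: bond orders are Wiberg bond orders in the IAO basis, and unless something else is named, an energy here is an electronic energy at B3LYP-D3(BJ)/def2-SVP in the gas phase, and a barrier is counted from the complex of the two partners.

The place to begin is the reactant end of the path, where the thing to look at is the distance across each of the two gaps that are to close. In the calculation, 3% into the stretch of the path in which the bonds change, the electronic energy at B3LYP-D3(BJ)/def2-SVP in the gas phase stands at 4.7 kcal/mol above the complex of the two partners; C4-C9 is 2.81 Å long (bond order 0.06), N1-C8 is 2.63 Å long (0.06).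

On the shape of the path as a whole, the path runs in one stage. As for the saddle point, the transition state lies at 45% of the stretch of the path in which the bonds change, and judged by how far the bond changes have come, the transition state is early. How far along must one go until each new bond has reached the midpoint of its change? The computed bond orders say that C4-C9 is half changed at 53% of the stretch of the path in which the bonds change, while N1-C8 is half changed at 59% of that stretch.

Now the height of the saddle point. The path's own top corresponds to a 12.0 kcal/mol barrier in electronic energy above the complex of the two partners at B3LYP-D3(BJ)/def2-SVP in the gas phase. A single-point energy on the same geometries yields a 16.5 kcal/mol barrier in electronic energy above the complex of the two partners at ωB97M-V/def2-TZVP//B3LYP-D3(BJ)/def2-SVP in the gas phase.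

What remains is the product end, where the two contacts are to be read as ring bonds and the energy tells what the ring closure returns. There, 98% into the stretch of the path in which the bonds change, the electronic energy at B3LYP-D3(BJ)/def2-SVP in the gas phase stands at 26.6 kcal/mol below the complex of the two partners; C4-C9 is 1.58 Å long (bond order 0.94), N1-C8 is 1.65 Å long (0.89).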